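What could the forecaster see, and what not? It saw the structures, the bonds that change, the level and the medium; it saw no number of the calculation. The step is `C[Si](C)(C)[C:1]1=[C:9](C(F)(F)F)[CH2:5][CH2:3]1>>C[Si](C)(C)[C:1]([C:9](C(F)(F)F)=[CH2:5])=[CH2:3]`. The step drawn here, read from left to right, is an electrocyclic ring opening of a cyclobutene.

The reactant holds a four-membered ring. C1 bears the trimethylsilyl group, C9 bears the trifluoromethyl group, and the two are joined by the ring double bond. C5 and C3 are the two methylene carbons, with C5 bound to C9 and C3 bound to C1. As drawn, C5-C3 breaks, C9-C1 drops to a single bond, and C5-C9 and C1-C3 each rise to a double bond. What has to be known? Three things: how high the barrier is, how long C5-C3 is at the transition state, and where that transition state lies on the path.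

The forecaster pictured a cyclic, delocalized transition state and expected the cost of twisting the methylene groups to set the barrier. The forecaster reasoned that the two substituents would act only indirectly because neither stood on a carbon of the breaking bond. It expected a slight polarization across C1-C9 and no strong stabilization from the pair. The forecaster reasoned that the two groups moving apart as the ring opened should bring the barrier slightly below that of the bare ring, but that premise is probably mistaken: the small ring already splays the groups wide, and their bond angles to C1-C9 narrow as it opens. For the position, the forecaster argued that both new double bonds would have to develop before the old bond was fully cleaved. It concluded that the transition state would be central, with C5-C3 stretched from a normal single bond and the methylene groups rotated part of the way.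

Now the calculation, one question at a time. Which energies are meant? Unless something else is named, barriers are counted from the reactant at its lowest located minimum and given in electronic energy, in the gas phase, at ωB97M-V/def2-TZVP//B3LYP-D3(BJ)/def2-SVP. Where does the product lie relative to the reactant? The step closes with a -3.3 kcal/mol reaction energy in electronic energy between the reactant and the product, each at its lowest located minimum at ωB97M-V/def2-TZVP//B3LYP-D3(BJ)/def2-SVP in the gas phase. Can a surrounding medium move the barrier? Start with one continuum model: going from the gas phase to the SMD (solvation model based on density) continuum model of toluene at B3LYP-D3(BJ)/def2-SVP, in electronic energy, moves the barrier, counted from the reactant at its lowest located minimum, by 0.8 kcal/mol: the two values count as about the same. Then another: going from the gas phase to the SMD (solvation model based on density) continuum model of acetonitrile at B3LYP-D3(BJ)/def2-SVP, in electronic energy, moves the barrier, counted from the reactant at its lowest located minimum, by 0.5 kcal/mol: the two values count as about the same. And how firmly does the height stand when the method changes? Level after level on the same structures (the saddle point and the minima on both sides, from B3LYP-D3(BJ)/def2-SVP), the barrier in electronic energy above the reactant at its lowest located minimum in the gas phase reads 35.9 kcal/mol at B3LYP-D3(BJ)/def2-SVP, 34.2 kcal/mol at B3LYP-D3(BJ)/def2-TZVP, 39.6 kcal/mol at ωB97X-D/6-311+G(d,p), 39.7 kcal/mol at ωB97X-D/def2-TZVP and 37.8 kcal/mol at ωB97M-V/def2-TZVP. The blind forecast of 32.0 kcal/mol for the barrier in electronic energy above the reactant at its lowest located minimum at ωB97M-V/def2-TZVP//B3LYP-D3(BJ)/def2-SVP in the gas phase was 5.8 kcal/mol too low.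

What of the breaking bond? The optimised structures have a C5-C3 distance of 1.57 Å at the reactant end of the path and then a C5-C3 distance of 2.13 Å at the transition state. The forecast of 2.15 Å for C5-C3 was 0.02 Å too long, which counts as a hit.

How far have the bonds come? That needs a definition. By bond order is meant the Wiberg bond order in the IAO basis, by charge the IAO charge, at B3LYP-D3(BJ)/def2-SVP. Do the methylene carbons take up charge as their bond stretches? The calculation assigns a charge of -0.24 e on C5 at the reactant end of the path and a charge of -0.25 e on C5 at the transition state. For the other methylene carbon it assigns a charge of -0.22 e on C3 at the reactant end of the path and a charge of -0.23 e on C3 at the transition state. Then the bonds themselves. Along the path the bonds change in one stage. The saddle point shows C5-C3 with a bond order of 0.62 at the transition state and C5-C9 with a bond order of 1.35. Beside them stand C1-C3 with a bond order of 1.36 and C9-C1 with a bond order of 1.50. C5-C3 has made 40% of its change in bond order. The blind forecast that the transition state would be central holds: the transition state is central.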